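Look at the starting molecule, `C[C:5](O)([O:4][CH:7]=O)[NH2:9]`, and read off what sits where. C5 is a carbon with four single bonds: to a methyl group, to a hydroxyl group, to the amino nitrogen N9 and to the oxygen O4. On its other side O4 holds the formyl carbon C7, which also bears a hydrogen and a doubly bonded oxygen. So N9 and C7 are both two bonds away from each other's anchor, joined through C5 and O4.

What are the products? You get `C[C:5](=[O:4])O` and `[NH2:9][CH:7]=O`. Compare them with the reactant and you can list the changes yourself. N9-C7 forms. C7-O4 breaks, and C5-N9 breaks. C5-O4 rises to a double bond, and that gives the acid its carbonyl group. In plain words, the amino group and the formyl group leave C5 and O4 as one molecule, and they leave joined to each other.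

Which atoms take part at the saddle point? C5, O4, C7 and N9, and there they form a ring of four atoms.

Now you need a convention, and here it is: energies are given in electronic energy at B3LYP-D3(BJ)/def2-SVP in the gas phase, unless something else is named, and a barrier is counted from the minimum at the reactant end of the path. That same level is the one at which the saddle point and the minima on both sides were optimised; every other level is a single point on those structures.

How high is the climb, and how much does the number move when you change the level? Take the levels one functional after another. For the climb, the calculation gives a 34.0 kcal/mol barrier in electronic energy above the minimum at the reactant end of the path at B3LYP-D3(BJ)/def2-SVP in the gas phase. Take away the dispersion term and you have a 34.5 kcal/mol barrier in electronic energy above the minimum at the reactant end of the path at B3LYP/def2-SVP//B3LYP-D3(BJ)/def2-SVP in the gas phase. The next functional, with its own basis set, gives a 36.4 kcal/mol barrier in electronic energy above the minimum at the reactant end of the path at M06-2X/def2-TZVP//B3LYP-D3(BJ)/def2-SVP in the gas phase. The last one gives a 34.7 kcal/mol barrier in electronic energy above the minimum at the reactant end of the path at ωB97M-V/def2-TZVP//B3LYP-D3(BJ)/def2-SVP in the gas phase.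

And what does the step release? The calculation gives a reaction energy of -16.3 kcal/mol in electronic energy between the minima at the two ends of the path at B3LYP-D3(BJ)/def2-SVP in the gas phase. Next you find a reaction energy of -18.2 kcal/mol in electronic energy between the minima at the two ends of the path at B3LYP/def2-SVP//B3LYP-D3(BJ)/def2-SVP in the gas phase. Then comes a reaction energy of -11.3 kcal/mol in electronic energy between the minima at the two ends of the path at M06-2X/def2-TZVP//B3LYP-D3(BJ)/def2-SVP in the gas phase. The fourth value is a reaction energy of -13.0 kcal/mol in electronic energy between the minima at the two ends of the path at ωB97M-V/def2-TZVP//B3LYP-D3(BJ)/def2-SVP in the gas phase.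

Now set each barrier against the one you started from, in the same order. As the calculation has it, going from B3LYP-D3(BJ)/def2-SVP to B3LYP/def2-SVP//B3LYP-D3(BJ)/def2-SVP, in electronic energy in the gas phase, moves the barrier, counted from the minimum at the reactant end of the path, by 0.5 kcal/mol, which counts as about the same. Going from B3LYP-D3(BJ)/def2-SVP to M06-2X/def2-TZVP//B3LYP-D3(BJ)/def2-SVP, in electronic energy in the gas phase, raises the barrier, counted from the minimum at the reactant end of the path, by 2.4 kcal/mol. Going from B3LYP-D3(BJ)/def2-SVP to ωB97M-V/def2-TZVP//B3LYP-D3(BJ)/def2-SVP, in electronic energy in the gas phase, moves the barrier, counted from the minimum at the reactant end of the path, by 0.8 kcal/mol, which counts as about the same.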